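Which bonds have to be made and broken in `C/[C:8](=[CH:7]/[C:6](C(F)(F)F)=[O:3])[O:5][CH:1]=O>>C[C:8](/[CH:7]=[C:6](/C(F)(F)F)[O:3][CH:1]=O)=[O:5]`, and what is the barrier of this step?

O3-C1 has to be made and O5-C1 has to be broken. The step drawn here, read from left to right, is a 1,5-shift of an acyl group between the two oxygens of an enol ester of a 1,3-dicarbonyl compound.

The reactant `C/[C:8](=[CH:7]/[C:6](=[O:3])C(F)(F)F)[O:5][CH:1]=O` is an enol ester. Its formyl group, made up of C1, the hydrogen on C1 and a carbonyl oxygen that bears no label, sits on O5. O5 is in turn bonded to C8. C8 also bears a methyl group and is joined by a double bond to C7, which bears one hydrogen. C7 is bonded to C6, the carbon of a ketone: C6 bears a trifluoromethyl group and is joined by a double bond to O3. Across the double bond between C7 and C8, O5 and C6 stand on the same side as drawn. The atoms O3, C6, C7, C8 and O5 make up an open chain of five atoms, with the ketone oxygen at one end and the ester oxygen at the other, and C1 is attached to the ester oxygen alone. The molecule carries no formal charge.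

C1 keeps its hydrogen and its carbonyl oxygen, and what changes at C1 is the chain oxygen it is bonded to: O3-C1 forms and O5-C1 breaks. Along the chain, C6-C7 rises to a double bond, C7-C8 drops to a single bond, C8-O5 rises to a double bond and O3-C6 drops to a single bond. The methyl group, the trifluoromethyl group and the hydrogen on C7 stay on their atoms.

The product `C[C:8](=[O:5])/[CH:7]=[C:6](\[O:3][CH:1]=O)C(F)(F)F` is again an enol ester, with its formyl group now on O3. The trifluoromethyl group stands on the enol carbon C6 and the methyl group on the new ketone carbon C8, and across the new double bond between C6 and C7, O3 and C8 stand on the same side as drawn.

Both barriers count from the reactant at its lowest located minimum, at B3LYP-D3(BJ)/def2-SVP, with geometries and harmonic frequencies of that level, as an ideal gas at 298.15 K and 1 atm; in this class one molecule passes through the saddle point. The Gibbs free energy of activation is the electronic barrier plus the changes in zero-point energy and thermal enthalpy, plus the entropy term, which is minus the temperature times the change in entropy. This reaction's barrier: 12.4 kcal/mol in electronic energy, 12.6 kcal/mol in free energy; the correction is +0.2 kcal/mol. By itself the entropy term is +1.1 kcal/mol: on one molecule's way to the saddle point, translation and nearly all rotation stay as they were. 213 reactions of the class are counted: their median correction is +0.7 kcal/mol, and four of five run from -0.2 kcal/mol to +1.6 kcal/mol; here it lies inside that range. Adding 0.7 kcal/mol to the electronic barrier of each of these reactions gave the one in free energy to within 0.9 kcal/mol in at least four cases in five: the margin to keep. Here: 13.1 kcal/mol by the sum, 12.6 kcal/mol by the calculation: 0.5 kcal/mol apart, inside the margin.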